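`C[N+:1]([B-:9](F)(F)[CH2:3][C:5](c1ccoc1)=[CH2:8])=[CH2:2]`

The question is what number the barrier of this one step takes, and how that number moves with the level of theory and the medium.

In the reactant, B9 carries two fluorines and the methylene C3, and it is bonded to N1. N1 carries a methyl group and a double bond to the methylene end C2; it bears the formal plus charge and B9 the formal minus charge. C3 is joined to C5, and C5 carries a furan ring and a double bond to the methylene end C8. The step as drawn is `C[N+:1]([B-:9](F)(F)[CH2:3][C:5](c1ccoc1)=[CH2:8])=[CH2:2]>>C[N:1]([B:9](F)F)[CH2:2][CH2:8][C:5](c1ccoc1)=[CH2:3]`. In the product, C8 links C5 to C2, C3 is the methylene end on C5, and both formal charges are gone. So C8-C2 forms and C3-B9 breaks. C5-C3 rises to a double bond, C8-C5 drops to a single bond, and N1-C2 drops to a single bond.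

As drawn, from left to right, this step is a transfer of the allyl group from boron to the imine carbon within the adduct of an allylborane with an imine, over a ring of six, giving an aminoborane.

Three things are open. How high does the saddle point stand above the reactant? How far does that figure move when the same structures are treated at other levels and in a continuum medium? Where does the step end in energy?

For the answer, unless the sentence names something else, read every energy as electronic energy at ωB97M-V/def2-TZVP on geometries from B3LYP-D3(BJ)/def2-SVP in the gas phase and every barrier as measured from the reactant at its lowest located minimum. This step's numbers are for its boat transition state. The saddle point between these two structures carries a barrier of 16.1 kcal/mol in electronic energy above the reactant at its lowest located minimum at ωB97M-V/def2-TZVP//B3LYP-D3(BJ)/def2-SVP in the gas phase.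

Side by side, on the geometries optimised at B3LYP-D3(BJ)/def2-SVP, the saddle point's and those of the minima on both sides, the barrier in electronic energy above the reactant at its lowest located minimum in the gas phase comes to 11.7 kcal/mol at B3LYP-D3(BJ)/def2-SVP, 12.9 kcal/mol at B3LYP-D3(BJ)/def2-TZVP, 10.6 kcal/mol at PBE0-D3(BJ)/def2-TZVP, 14.0 kcal/mol at ωB97X-D/def2-SVP and 16.1 kcal/mol at ωB97M-V/def2-TZVP.

Each of these can be read against the level that produced the geometries. Taking that comparison in turn, in electronic energy in the gas phase, the change from B3LYP-D3(BJ)/def2-SVP to B3LYP-D3(BJ)/def2-TZVP//B3LYP-D3(BJ)/def2-SVP raises the barrier, counted from the reactant at its lowest located minimum, by 1.2 kcal/mol. The next comparison has the same starting point: in electronic energy in the gas phase, the change from B3LYP-D3(BJ)/def2-SVP to PBE0-D3(BJ)/def2-TZVP//B3LYP-D3(BJ)/def2-SVP lowers the barrier, counted from the reactant at its lowest located minimum, by 1.1 kcal/mol. One more remains on that footing: in electronic energy in the gas phase, the change from B3LYP-D3(BJ)/def2-SVP to ωB97X-D/def2-SVP//B3LYP-D3(BJ)/def2-SVP raises the barrier, counted from the reactant at its lowest located minimum, by 2.3 kcal/mol.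

The medium comes next, with two solvents and two continuum models for each. For the first solvent, going from the gas phase to a conductor-like polarizable continuum model of acetonitrile at B3LYP-D3(BJ)/def2-SVP, in electronic energy, raises the barrier, counted from the reactant at its lowest located minimum, by 2.0 kcal/mol. With its second model, going from the gas phase to the SMD (solvation model based on density) continuum model of acetonitrile at B3LYP-D3(BJ)/def2-SVP, in electronic energy, raises the barrier, counted from the reactant at its lowest located minimum, by 1.9 kcal/mol. For the other solvent, going from the gas phase to a conductor-like polarizable continuum model of toluene at B3LYP-D3(BJ)/def2-SVP, in electronic energy, raises the barrier, counted from the reactant at its lowest located minimum, by 1.1 kcal/mol. Its second model closes the comparison: going from the gas phase to the SMD (solvation model based on density) continuum model of toluene at B3LYP-D3(BJ)/def2-SVP, in electronic energy, moves the barrier, counted from the reactant at its lowest located minimum, by 1.0 kcal/mol: the two values count as about the same.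

What remains is where the step leads. The step shows a reaction energy that comes to -24.9 kcal/mol in electronic energy between the minima at the two ends of the path at B3LYP-D3(BJ)/def2-SVP in the gas phase. The calculation also shows a reaction energy that comes to -24.6 kcal/mol in electronic energy between the minima at the two ends of the path at ωB97M-V/def2-TZVP//B3LYP-D3(BJ)/def2-SVP in the gas phase.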